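`FC(F)(F)c1ccc(cc1)NC(=O)c1cc[c:10]([O:9]C)[c:6](-[c:7]2[cH:2]ccc[c:4]2[O:8]C)[cH:5]1`

A benzene ring is joined to a second benzene ring by a single bond between C7 and C6, and that bond is the only link between them: `FC(F)(F)c1ccc(cc1)NC(=O)c1cc[c:10]([O:9]C)[c:6](-[c:7]2[cH:2]ccc[c:4]2[O:8]C)[cH:5]1`. Each of the joined rings carries a methoxy group, and the ring of C6 also carries an amide on the carbon beyond C5. The amide nitrogen holds a further benzene ring, which bears a trifluoromethyl group on the carbon opposite the nitrogen. OrbMol v2 (a neural network potential) supplied both energies and geometries. The drawing fixes the connections and leaves open the angle between the joined rings, and every bond drawn at the start stands again at the end. The step is the passage of two joined aromatic rings through a common plane. Of the four atoms beside the axis, C2 bears a hydrogen, C4 bears a methoxy group, C5 bears a hydrogen and C10 bears a methoxy group. The labels O8 and O9 mark the methoxy oxygens, and H5 and H2 mark the ring hydrogens. Going through the plane brings C4 past C5 and C2 past C10.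

Several questions follow from the drawing. How far does the twist run on either side of the plane? Which atoms meet along each edge, and how near do they come? Does the joining bond stretch as the rings pass, and do the angles at its ends open? How much energy does the passage take, and do the two minima lie level?

The twist about C7-C6 goes from about 55° through 0° at the saddle point to about 60°. The dihedral angle C4-C7-C6-C10 is 180° at the transition state. Where C4 passes C5, O8···H5 closes to 1.89 Å at the transition state. On the edge where C2 faces C10, the closest contact at the saddle point is H2···O9 at 1.94 Å. Both contacts join a methoxy oxygen on one ring to a ring hydrogen on the other. The next question goes to the bond itself. In the first minimum C7-C6 is 1.49 Å, at the transition state 1.51 Å, in the second minimum 1.49 Å. The angle C2-C7-C6 is 121° at all three points. The potential imitates ωB97M-V with def2-TZVPD. The energies come from the same calculation, on the same three points. Barriers count from the starting minimum, as gas-phase electronic energy. The passage through the plane runs over a saddle point 9.6 kcal/mol above the start. One starting conformer stands behind the barrier. The end lies at 0.2 kcal/mol against the start, which counts as level. A second flat form, C4 beside C10, was left out.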